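A: In `c1cc([CH2:6][C:1](=[O:2])[N-:7][Cl:5])co1>>c1cc([CH2:6][N:7]=[C:1]=[O:2])co1.[Cl-:5]`, C6-N7 forms, and C6-C1 and N7-Cl5 break. As drawn, from left to right, this step is a Hofmann rearrangement of an N-haloamide anion to an isocyanate and a halide ion.

B: What sits on the reacting atoms?

A: C6 is a methylene carbon bonded to a furan ring and to C1. C1 is a carbonyl carbon, double-bonded to O2 and single-bonded to N7. N7 bears the formal negative charge and Cl5. In the product C6 is bonded to N7, and C1-N7 rises to a double bond.

B: That leaves several questions open. Does Cl5 leave while C6 is still held by C1, or do those changes come apart along the path? Which bond moves ahead of the others?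

A: Start at the transition state. The optimised structure has C6-N7 at 2.14 Å and C6-C1 at 1.76 Å and N7-Cl5 at 2.43 Å at the transition state.

B: And the ends of the path, for scale?

A: The two breaking bonds start from C6-C1 at 1.55 Å at the reactant end of the path and N7-Cl5 at 1.82 Å, and the new bond arrives at C6-N7 at 1.45 Å at the product end of the path.

B: How far has each bond come at the saddle point?

A: By bond order is meant the Wiberg bond order in the IAO basis, by charge the IAO charge, at B3LYP-D3(BJ)/ma-def2-SVP (with p functions on hydrogen). N7-Cl5 has made 65% of its change in bond order at the transition state, C6-C1 has made 40% of its change in bond order, and C6-N7 has made 22% of its change in bond order. As for the sequence, along the path C6-N7 lags behind N7-Cl5.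

B: Where does that place the saddle point on the way from reactant to product?

A: On average the three forming and breaking bonds stand at 42% of their change in bond order at the transition state. This is a central transition state.

B: What about C1-N7, which gains double-bond character, and its neighbour O2-C1?

A: The saddle point has a bond order of 1.75 for C1-N7 at the transition state, next to a bond order of 1.60 for O2-C1.

B: Which atom takes up the electrons as N7-Cl5 breaks?

A: The calculation places a charge of -0.15 e on Cl5 at the reactant end of the path beside a charge of -0.71 e on Cl5 at the transition state. The nitrogen shows a charge of -0.54 e on N7 at the reactant end of the path beside a charge of -0.35 e on N7 at the transition state.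

B: Is this one event along the path, or is there an intermediate?

A: The saddle point has a single imaginary frequency of 446i cm-1. Along the path the bonds change in one stage.

B: How high is it, then?

A: The setting, unless another is named: free energy (harmonic, 1 atm), ωB97M-V/def2-TZVP//B3LYP-D3(BJ)/ma-def2-SVP (with p functions on hydrogen), a conductor-like polarizable continuum model of water; a barrier is measured from the reactant at its lowest located minimum; the geometries were optimised in that medium too. The climb comes out as a barrier of 19.5 kcal/mol at ωB97M-V/def2-TZVP//B3LYP-D3(BJ)/ma-def2-SVP (with p functions on hydrogen) in a conductor-like polarizable continuum model of water, in free energy (harmonic, 1 atm), above the reactant at its lowest located minimum.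

B: And where does the step end?

A: The step closes with a -42.0 kcal/mol reaction energy at ωB97M-V/def2-TZVP//B3LYP-D3(BJ)/ma-def2-SVP (with p functions on hydrogen) in a conductor-like polarizable continuum model of water, in free energy (harmonic, 1 atm), between the separate, relaxed molecules of the two sides.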